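Two bonds have to be made in `c1ccc([C:2]#[N+:7][S-:3])cc1.Fc1ccccc1[CH:6]=[CH2:9]>>Fc1ccccc1[C@@H:6]1[S:3][N:7]=[C:2](c2ccccc2)[CH2:9]1`: C2-C9 and S3-C6. C9-C6 drops to a single bond, and C2-N7 goes from the triple bond drawn in the reactant to the double bond drawn in the product. C2 carries the phenyl ring and C6 carries the fluorophenyl ring, while C9 is the terminal carbon of the vinyl group. S3 stands at the end of the chain that runs through N7. The positive formal charge on N7 and the negative formal charge on S3 are absent from the product. As drawn, from left to right, this step is a 1,3-dipolar cycloaddition of a nitrile sulfide to an alkene. The product carries a five-membered ring that holds sulfur and nitrogen as neighbours.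

How high is the saddle point between these two ends? Is that height a single number, or does it depend on the kind of energy quoted? And where does the step lead once the ring has closed?

Unless something else is named, an energy here is an electronic energy at ωB97M-V/def2-TZVP on geometries from B3LYP-D3(BJ)/def2-SVP in the gas phase and a barrier is counted from the separated molecules. On this convention the step has a 7.6 kcal/mol barrier at ωB97M-V/def2-TZVP//B3LYP-D3(BJ)/def2-SVP in the gas phase, in electronic energy, above the separated molecules. The vibrations enter next, and the first correction gives an 8.4 kcal/mol barrier at ωB97M-V/def2-TZVP//B3LYP-D3(BJ)/def2-SVP in the gas phase, in electronic energy with zero-point energy, above the separated molecules. The same comparison exists for the level of the geometries. At B3LYP-D3(BJ)/def2-SVP in the gas phase, electronic energy with zero-point energy in place of electronic energy moves the barrier, counted from the separated molecules, by 0.8 kcal/mol: the two values count as about the same. Thermal terms come in at the next stage of the ladder, which gives an 8.1 kcal/mol barrier at ωB97M-V/def2-TZVP//B3LYP-D3(BJ)/def2-SVP in the gas phase, in enthalpy, above the separated molecules. Once again the geometry level offers a direct comparison. At B3LYP-D3(BJ)/def2-SVP in the gas phase, enthalpy in place of electronic energy moves the barrier, counted from the separated molecules, by 0.5 kcal/mol: the two values count as about the same. The next rung brings a 20.5 kcal/mol barrier at ωB97M-V/def2-TZVP//B3LYP-D3(BJ)/def2-SVP in the gas phase, in free energy (harmonic, 1 atm), above the separated molecules. Its counterpart at the geometry level is a clause of its own. At B3LYP-D3(BJ)/def2-SVP in the gas phase, free energy (harmonic, 1 atm) in place of electronic energy raises the barrier, counted from the separated molecules, by 12.9 kcal/mol. A separate treatment of the vibrations gives a 21.9 kcal/mol barrier at ωB97M-V/def2-TZVP//B3LYP-D3(BJ)/def2-SVP in the gas phase, in free energy (low modes after Grimme, 1 atm), above the separated molecules. At B3LYP-D3(BJ)/def2-SVP in the gas phase, free energy (low modes after Grimme, 1 atm) in place of electronic energy raises the barrier, counted from the separated molecules, by 14.3 kcal/mol.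

The standard state of a dissolved species is the reference concentration at which its free energy is counted, in place of the reference pressure of a gas. With that reference, the harmonic treatment comes to an 18.6 kcal/mol barrier at ωB97M-V/def2-TZVP//B3LYP-D3(BJ)/def2-SVP in the gas phase, in free energy (harmonic, 1 M), above the separated molecules. The treatment of the low modes comes to a 20.0 kcal/mol barrier at ωB97M-V/def2-TZVP//B3LYP-D3(BJ)/def2-SVP in the gas phase, in free energy (low modes after Grimme, 1 M), above the separated molecules.

There remains the end of the path, the closed ring. The step has a -43.3 kcal/mol reaction energy at ωB97M-V/def2-TZVP//B3LYP-D3(BJ)/def2-SVP in the gas phase, in electronic energy, between the minima at the two ends of the path. The geometry level gives a -33.2 kcal/mol reaction energy at B3LYP-D3(BJ)/def2-SVP in the gas phase, in electronic energy, between the minima at the two ends of the path.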